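`[CH2:5]=[S+:9][O-:1].c1cc(C[C:8]#[CH:6])co1`

Bonds to make: C5 and O1 of `[CH2:5]=[S+:9][O-:1]` each need a new partner among the two alkyne carbons of `c1cc(C[C:8]#[CH:6])co1`, C6 and C8. C8 is the substituted carbon, carrying the methylene link to the furan ring, and C6 carries a hydrogen. Two bonds form in each path and none breaks as drawn. That leaves two pairings, and the names of the paths say which is which.

The substituted carbon at carbon path joins C5 to C8 and O1 to C6: `[CH2:5]=[S+:9][O-:1].c1cc(C[C:8]#[CH:6])co1>>c1cc(C[C:8]2=[CH:6][O:1][S:9][CH2:5]2)co1`. The substituted carbon at oxygen path joins C5 to C6 and O1 to C8: `[CH2:5]=[S+:9][O-:1].c1cc(C[C:8]#[CH:6])co1>>c1cc(C[C:8]2=[CH:6][CH2:5][S:9][O:1]2)co1`. In both, C5-S9 drops to a single bond and the triple bond between C6 and C8 ends up double. The products are five-membered rings with S9 bonded to O1: `C1=C(Cc2ccoc2)CSO1` and `C1=C(Cc2ccoc2)OSC1`.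

Open questions for these notes: how far have the new bonds come at each transition state, how high is each barrier, and what tells the two transition states apart?

A note to self on terms: by bond order is meant the Wiberg bond order in the IAO basis, by charge the IAO charge, at B3LYP-D3(BJ)/def2-SVP.

Take the substituted carbon at carbon path. Its reacting atoms form a ring of five atoms at the transition state. How far have the two new bonds come there? C5-C8 stands at 36% of its change in bond order at the transition state of the substituted carbon at carbon path, and O1-C6 stands at 27% of its change in bond order.

On to the substituted carbon at oxygen path, whose reacting atoms also form a ring of five atoms at the transition state. C5-C6 stands at 37% of its change in bond order at the transition state of the substituted carbon at oxygen path, and O1-C8 stands at 21% of its change in bond order.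

Now the heights. What follows is electronic energy at ωB97M-V/def2-TZVP on geometries from B3LYP-D3(BJ)/def2-SVP in the gas phase, with each barrier counted from the separated molecules, wherever nothing else is named. With both paths starting from the same two molecules, the barriers can stand side by side. In the calculation, from the substituted carbon at carbon path to the substituted carbon at oxygen path the barrier in electronic energy above the separated molecules at ωB97M-V/def2-TZVP//B3LYP-D3(BJ)/def2-SVP in the gas phase goes down by 2.4 kcal/mol, from 22.3 kcal/mol to 19.9 kcal/mol. The verdict for these two paths: the substituted carbon at oxygen path is favoured over the substituted carbon at carbon path, of the paths computed.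

What tells the two transition states apart? One question at a time. Where on the path do they stand? The transition state is early in both paths. Which new bond has come further in the substituted carbon at oxygen path? C5-C6 is further along than O1-C8 at the transition state of the substituted carbon at oxygen path.

Next the charges, starting at the methylene carbon of the sulfur partner. The charge on C5 at the transition state of the substituted carbon at carbon path, -0.44 e, and that at the transition state of the substituted carbon at oxygen path, -0.44 e, are about the same. Then the oxygen: the charge on O1 at the transition state of the substituted carbon at oxygen path, -0.74 e, is more negative than that at the transition state of the substituted carbon at carbon path, -0.70 e.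

The alkyne carbons need reading path by path. The substituted carbon at carbon path shows a charge of -0.06 e on C8 at the transition state of the substituted carbon at carbon path and a charge of -0.14 e on C6. The substituted carbon at oxygen path shows a charge of 0.06 e on C8 at the transition state of the substituted carbon at oxygen path and a charge of -0.25 e on C6.

And the two rings at the end of the paths? The reaction energy in electronic energy between the separate, relaxed molecules of the two sides at ωB97M-V/def2-TZVP//B3LYP-D3(BJ)/def2-SVP in the gas phase on the substituted carbon at oxygen path, -55.2 kcal/mol, is lower than that on the substituted carbon at carbon path, -52.7 kcal/mol.

One more look at the two barriers, this time from the geometry calculation itself: the barrier in electronic energy above the separated molecules at B3LYP-D3(BJ)/def2-SVP in the gas phase on the substituted carbon at carbon path, 11.7 kcal/mol, is higher than that on the substituted carbon at oxygen path, 9.9 kcal/mol.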